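Start with what the forecaster could see, and what it could not. It had the structures, the bonds that change, the level, the medium and the question; it had no number from the calculation. Put yourself in the same place for a moment and look at the step as drawn: `C=C(C1CCC1)/[CH:2]=[CH:5]\[CH:6]=[CH:8]/[CH3:3]>>C=C(C1CCC1)[CH2:2]/[CH:5]=[CH:6]\[CH:8]=[CH2:3]`. The step drawn here, read from left to right, is a [1,5]-sigmatropic hydrogen shift.

What can you read off? C3 is the methyl carbon at one end of the chain, and it holds H3. C2 stands at the other end of the chain, bonded to the alkene carbon that carries the cyclobutyl group and a methylene end. H3-C3 breaks and H3-C2 forms. Along the chain, C3-C8 rises to a double bond, C8-C6 drops to a single bond, C6-C5 rises to a double bond and C5-C2 drops to a single bond. C3 ends up as a terminal methylene carbon, and C2 ends up saturated.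

What would you make of that? The forecaster reasoned that the cyclobutyl group was a bystander. The forecaster thought that conjugation with the cyclobutyl-bearing alkene should be lost, because C2 would become a saturated carbon between that alkene and the new diene. The forecaster judged that no heteroatom or radical stabilization was available. The barrier should therefore sit at the level of an unactivated shift, nudged upward by the lost conjugation. The forecaster reasoned that the thermodynamic bias would be slight and that such a hydrogen transfer would be synchronous. That should give a central transition state, with H3 roughly midway between C3 and C2. It expected the breaking H3-C3 bond to be slightly longer than the forming H3-C2 bond, with both clearly stretched.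

Now for the calculation. Start with the convention: unless the sentence names something else, read every energy as enthalpy at ωB97M-V/def2-TZVP on geometries from B3LYP-D3(BJ)/def2-SVP in the gas phase and every barrier as measured from the reactant at its lowest located minimum. How do the two ends compare? The calculation places a reaction energy of 1.7 kcal/mol between the reactant and the product, each at its lowest located minimum, in enthalpy at ωB97M-V/def2-TZVP//B3LYP-D3(BJ)/def2-SVP in the gas phase. And the pass between them? The saddle point comes with a 36.4 kcal/mol barrier above the reactant at its lowest located minimum, in enthalpy at ωB97M-V/def2-TZVP//B3LYP-D3(BJ)/def2-SVP in the gas phase. The blind forecast of 37.0 kcal/mol for the barrier in enthalpy above the reactant at its lowest located minimum at ωB97M-V/def2-TZVP//B3LYP-D3(BJ)/def2-SVP in the gas phase was 0.6 kcal/mol too high, which counts as a hit.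

Next, the bonds, and here the charges are IAO charges and the bond orders are of Wiberg's kind, in the IAO basis, at B3LYP-D3(BJ)/def2-SVP. At the C3 end of the chain you find a bond order of 1.43 for C3-C8 at the transition state and a bond order of 1.39 for C8-C6. Toward C2 the chain has a bond order of 1.52 for C6-C5 and a bond order of 1.30 for C5-C2.

And the charges? On the moving hydrogen the calculation has a charge of 0.13 e on H3 at the reactant end of the path and a charge of 0.14 e on H3 at the transition state. The carbon it leaves shows a charge of -0.38 e on C3 at the reactant end of the path and a charge of -0.34 e on C3 at the transition state. The carbon it reaches shows a charge of -0.15 e on C2 at the reactant end of the path and a charge of -0.21 e on C2 at the transition state.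

How far has each bond come at the saddle point? The two bonds to H3 have orders of a bond order of 0.46 for H3-C3 and a bond order of 0.44 for H3-C2. H3-C3 has made 52% of its change in bond order, and H3-C2 has made 47% of its change in bond order. For the pair, the two forming and breaking bonds have made 50% of their change in bond order on average. The blind forecast that the transition state would be central holds: the saddle point is central. Is there any offset between the two? At the transition state, H3-C3 and H3-C2 are about equally far along. Along the path H3-C3 and H3-C2 change together, and along the path the bonds change in one stage.

That leaves the distances to H3 itself. On the side it leaves, the calculation starts at H3-C3 at 1.10 Å at the reactant end of the path and reaches H3-C3 at 1.44 Å at the transition state. The forecast of 1.44 Å for H3-C3 was exactly right, which counts as a hit. On the side of C2, the product end has H3-C2 at 1.10 Å at the product end of the path, and the transition state has H3-C2 at 1.46 Å at the transition state. The forecast of 1.42 Å for H3-C2 was 0.04 Å too short, which counts as a hit.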